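In `CCC[C@@H:5](C)[C:4]#[N:1]>>CCC[C@@H:5](C)[N+:1]#[C-:4]`, the reacting carbon C5 bears a methyl group, a propyl chain, one hydrogen and the cyano group, whose carbon is C4 and whose nitrogen is N1. Sorted by what happens to the bonds, this step stands with steps that start from one molecule, from two public data sets, recomputed alike, in which likewise a carbon-nitrogen bond forms and a carbon-carbon bond breaks. For the class it counts which bonds change and which of them share an atom, nothing else in the molecule; no member has more than 10 non-hydrogen atoms.

What stands at the other two reacting atoms in the reactant? C4 is bonded to C5 and joined to N1 by a triple bond. N1 has no other neighbour, and neither atom bears a formal charge. The molecule is a nitrile, with C5 as a stereocentre next to its cyano carbon.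

Which bonds change? The C5-C4 bond breaks and the new C5-N1 bond forms. Both bonds share C5, and their other ends, C4 and N1, are the two atoms of one triple bond. C5 passes from one end of that triple bond to the other.

What is new in the product? N1 now bears C5 and a formal positive charge, while C4 has the triple bond to N1 as its only bond and bears a formal negative charge. The molecule is an isocyanide, and the stereocentre C5 is drawn with N1 in the place that C4 held.

Geometries from B3LYP-D3(BJ)/def2-SVP; on them electronic energies in the gas phase, barriers from the minimum at the reactant end of the path. This step's barrier is 62.0 kcal/mol at B3LYP-D3(BJ)/def2-SVP and 57.0 kcal/mol at ωB97M-V/def2-TZVP: it moves by -5.0 kcal/mol. Eight of ten of the 297 steps of its class computed alike show a move between -5.2 kcal/mol and +5.7 kcal/mol, with a median of -1.9 kcal/mol: this step lies inside that span. The class's median move, -1.9 kcal/mol, is smaller than the allowance, so it is the allowance that counts; for a next step of this class computed alike, add the class's median to its barrier at B3LYP-D3(BJ)/def2-SVP and allow 7.6 kcal/mol either way for the barrier at ωB97M-V/def2-TZVP: in the class itself that held for eight of ten or more of the steps. With nothing added this step's barriers at B3LYP-D3(BJ)/def2-SVP and at ωB97M-V/def2-TZVP lie 5.0 kcal/mol apart; adding the median gives 60.1 kcal/mol and leaves 3.1 kcal/mol: within the allowance. This step is itself among the 297 steps counted.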